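On seeing `c12[c:9](/C(=N/NC(N)=S)CCCS1(=O)=O)[cH:6][c:1](cc2)[N+]([O-])=O.[CH3:5]>>S1(CCC/C(=N\NC(N)=S)[C:9]2[C@H:6]([C:1](=CC=C21)[N+]([O-])=O)[CH3:5])(=O)=O`, the forecaster thought that the methyl radical should add to C6 and leave the unpaired electron on the ring. In kind, the step is an attack of a small carbon radical on a ring carbon of a six-membered aromatic ring.

The substrate has a seven-membered ring that holds the sulfonyl group and the imine carbon. C1 carries the nitro group, C9 is bonded to that imine carbon, and C6 carries a hydrogen between them. As drawn, C6-C5 forms. In the product, C1-C6 and C6-C9 are single bonds, C6 carries the methyl group and C9 carries the unpaired electron.

The forecaster reasoned from methyl addition to plain benzene and expected several features to make the barrier smaller here. It reasoned that attack at C6 would put spin on C1, on C9 and, mistakenly, on the ring carbon bearing the sulfonyl group, which is meta to C6; the third site is in fact the CH para to C6. On that partly mistaken premise, the forecaster argued that all three substituted carbons should help carry an unpaired electron, especially through the nitro group and the carbon-nitrogen double bond. The ring was expected to be strongly electron poor, and the methyl radical was expected to be mildly nucleophilic, so charge transfer into the ring should help at the transition state. The nitro group and the imine unit might have to twist a little, at a cost the forecaster judged minor. The forecaster concluded that the helping features should outweigh that cost. The forecaster reasoned that a clearly exothermic step should have an early transition state. The forming bond should then be long there, slightly longer than for benzene.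

Now the calculation. Barriers count from the separated molecules, as gas-phase electronic energy. The origin of both energies and geometries is OrbMol v2 (a neural network potential).

Across the step the calculation finds a reaction energy of -23.0 kcal/mol, between the separate, relaxed molecules of the two sides. For the height of the step, it gives a 4.1 kcal/mol barrier. The blind guess of 6.0 kcal/mol for the barrier lies 1.9 kcal/mol over the calculated value. The path was followed from one initial conformer.

Next come the ring bonds at C6. The reactant has a C6-C9 length of 1.39 Å at the reactant end of the path and C1-C6 at 1.38 Å at the path's reactant end. The transition state shows C6-C9 measuring 1.42 Å at the transition state and C1-C6 at 1.40 Å at the saddle point. The product has a C6-C9 distance of 1.51 Å at the path's product end and C1-C6 at 1.49 Å at the product end of the path, and its new bond is C6-C5 at 1.55 Å in the path's last minimum. For that new bond, the transition state has C6-C5 at 2.25 Å in the transition state. The forecast of 2.33 Å for C6-C5 is 0.08 Å longer than the calculated value. The potential aims to copy ωB97M-V with def2-TZVPD. A fit to DFT on steps of this kind raised the energy of the separated reactants by four tenths of a kcal/mol.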